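`Cl[C:7]1=[CH:1]C[CH:2]=[CH:9]1.O=C(C(F)(F)F)[CH:4]=[CH2:8]`

Notes to self, cycloaddition entry. The ring of reacting atoms at the saddle point has six members: C1, C7, C9, C2, C4, C8. Four of them come from the chlorinated cyclopentadiene `Cl[C:7]1=[CH:1]C[CH:2]=[CH:9]1`, where C7 carries the chlorine and C1 and C2 are the two ends of the diene unit. The other two, C4 and C8, are the alkene carbons of `O=C(C(F)(F)F)[CH:4]=[CH2:8]`; C4 is the one attached to the carbonyl group that bears the trifluoromethyl group, C8 is the methylene end.

Reading the product `O=C(C(F)(F)F)[C@@H:4]1[C@@H:2]2C[C@@H:1]([C:7](Cl)=[CH:9]2)[CH2:8]1` against the reactants: C1-C8 forms and C2-C4 forms. C7-C9 rises to a double bond. C1-C7 drops to a single bond, C9-C2 drops to a single bond, and C8-C4 drops to a single bond. The result is a bicyclic skeleton with the chlorine still on C7, next to the bridgehead C1 that is joined to the methylene carbon. The saddle point is the exo one, with the enone s-cis.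

The saddle point and the minima on both sides were optimised at B3LYP-D3(BJ)/def2-SVP in the gas phase. Every other level below is a single point on those same structures.

Questions to keep in view. How high is the barrier at the geometry's own level? What does each of the other levels do to it, and by how much? And what happens to the reaction energy?

Convention for everything that comes next: energies are given in electronic energy at B3LYP-D3(BJ)/def2-SVP in the gas phase, unless something else is named, and a barrier is counted from the separated molecules.

Shifts come before absolute values, taken one basis set after another within one family, then the remaining two levels. Starting with the Pople basis sets, set against B3LYP-D3(BJ)/def2-SVP, M06-2X/6-31G(d)//B3LYP-D3(BJ)/def2-SVP raises the barrier, counted from the separated molecules, by 3.9 kcal/mol, both in electronic energy in the gas phase. With diffuse functions and the triple-zeta Pople set, set against B3LYP-D3(BJ)/def2-SVP, M06-2X/6-311+G(d,p)//B3LYP-D3(BJ)/def2-SVP raises the barrier, counted from the separated molecules, by 4.8 kcal/mol, both in electronic energy in the gas phase. Next in line, set against B3LYP-D3(BJ)/def2-SVP, M06-2X/def2-TZVP//B3LYP-D3(BJ)/def2-SVP raises the barrier, counted from the separated molecules, by 7.1 kcal/mol, both in electronic energy in the gas phase. Moving on, set against B3LYP-D3(BJ)/def2-SVP, PBE0-D3(BJ)/def2-TZVP//B3LYP-D3(BJ)/def2-SVP raises the barrier, counted from the separated molecules, by 1.2 kcal/mol, both in electronic energy in the gas phase. For the remaining level, set against B3LYP-D3(BJ)/def2-SVP, ωB97M-V/def2-TZVP//B3LYP-D3(BJ)/def2-SVP raises the barrier, counted from the separated molecules, by 7.9 kcal/mol, both in electronic energy in the gas phase.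

Now the barriers themselves. The reference value is a barrier of 0.4 kcal/mol in electronic energy above the separated molecules at B3LYP-D3(BJ)/def2-SVP in the gas phase. The single points then give a barrier of 4.3 kcal/mol in electronic energy above the separated molecules at M06-2X/6-31G(d)//B3LYP-D3(BJ)/def2-SVP in the gas phase. After that comes a barrier of 5.3 kcal/mol in electronic energy above the separated molecules at M06-2X/6-311+G(d,p)//B3LYP-D3(BJ)/def2-SVP in the gas phase. Third in this family is a barrier of 7.5 kcal/mol in electronic energy above the separated molecules at M06-2X/def2-TZVP//B3LYP-D3(BJ)/def2-SVP in the gas phase. Then there is a barrier of 1.6 kcal/mol in electronic energy above the separated molecules at PBE0-D3(BJ)/def2-TZVP//B3LYP-D3(BJ)/def2-SVP in the gas phase. Closing the series is a barrier of 8.3 kcal/mol in electronic energy above the separated molecules at ωB97M-V/def2-TZVP//B3LYP-D3(BJ)/def2-SVP in the gas phase.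

Reaction energies, same order of levels. The optimisation level has a reaction energy in electronic energy between the separate, relaxed molecules of the two sides at B3LYP-D3(BJ)/def2-SVP in the gas phase that comes to -30.4 kcal/mol. The next entry is a reaction energy in electronic energy between the separate, relaxed molecules of the two sides at M06-2X/6-31G(d)//B3LYP-D3(BJ)/def2-SVP in the gas phase that comes to -36.0 kcal/mol. Beside it stands a reaction energy in electronic energy between the separate, relaxed molecules of the two sides at M06-2X/6-311+G(d,p)//B3LYP-D3(BJ)/def2-SVP in the gas phase that comes to -32.1 kcal/mol. Then I note a reaction energy in electronic energy between the separate, relaxed molecules of the two sides at M06-2X/def2-TZVP//B3LYP-D3(BJ)/def2-SVP in the gas phase that comes to -29.3 kcal/mol. The calculation also yields a reaction energy in electronic energy between the separate, relaxed molecules of the two sides at PBE0-D3(BJ)/def2-TZVP//B3LYP-D3(BJ)/def2-SVP in the gas phase that comes to -34.5 kcal/mol. The final entry is a reaction energy in electronic energy between the separate, relaxed molecules of the two sides at ωB97M-V/def2-TZVP//B3LYP-D3(BJ)/def2-SVP in the gas phase that comes to -32.0 kcal/mol.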